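`Cl[C:2]1=[CH:1][CH2:6][C:4](=[O:3])[CH2:8]1>>[O+:3]#[C-:4].Cl[C:2]([CH:1]=[CH2:6])=[CH2:8]`

`Brc1ccc([C:2]2=[CH:1][CH2:6][C:4](=[O:3])[CH2:8]2)cc1>>[O+:3]#[C-:4].Brc1ccc([C:2]([CH:1]=[CH2:6])=[CH2:8])cc1`

The two reactions drawn here belong to one class: read from left to right, each is a cheletropic loss of carbon monoxide from a cyclic ketone to a diene.

The single change between the two structures is the group on C2: the chloro member carries a chlorine atom there, and the 4-bromophenyl member carries a benzene ring with a bromine atom para to its point of attachment. The rest of the two reactants is identical. Each is a five-membered cyclic ketone whose ring runs C4, C6, C1, C2, C8 and back to C4, with O3 doubly bonded to C4 and a double bond between C1 and C2. C6 and C8 are the two methylene carbons flanking the carbonyl carbon. In both members two bonds break, C6-C4 and C8-C4, and no new bond forms between atoms that were apart. C6-C1 rises to a double bond, C2-C8 rises to a double bond, C4-O3 rises to a triple bond, and C1-C2 drops to a single bond. The changed group sits on C2, which is itself in neither broken bond; C2 is next to C8, an atom of C8-C4. The products of each member are carbon monoxide, made of C4 and O3, and an open-chain diene in which the group stays on C2, an inner carbon of the chain C8, C2, C1, C6.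

The numbers compared are electronic energies at B3LYP-D3(BJ)/def2-SVP; at 1.0 kcal/mol or less a gap counts as too close to call; no structure is optimised anew in the solvent model: the geometries are the gas-phase ones; a barrier means, for both members, the height above the reactant at its lowest located minimum.

The chloro member's barrier stands at 53.4 kcal/mol and the 4-bromophenyl member's at 54.4 kcal/mol in the gas phase; with 1.0 kcal/mol between the two, the barriers are too close to call.

In a conductor-like polarizable continuum model of acetonitrile the barrier is 55.3 kcal/mol for the chloro member and 56.9 kcal/mol for the 4-bromophenyl member: the two lie 1.6 kcal/mol apart, and the chloro member has the lower barrier.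

Set against the gas phase, the conductor-like model of acetonitrile moves the chloro member's barrier by +1.9 kcal/mol and the 4-bromophenyl member's by +2.5 kcal/mol; taken as the 4-bromophenyl member's barrier less the chloro member's, the gap is +1.0 kcal/mol in the gas phase and +1.6 kcal/mol in the conductor-like model of acetonitrile, a move of 0.6 kcal/mol.

Across 320 counted pairs of 264 reactions in this class, by size, the median move is 2.0 kcal/mol for a barrier and 0.3 kcal/mol for a gap, and eight gaps of ten move by 0.6 kcal/mol or less; where the gap is called in the gas phase, in 131 pairs, the order holds in the conductor-like model of acetonitrile in 116, turns in none and is too close to call in 15; the class's count takes in this pair too.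

Should a further pair of this class come up, the gap in the conductor-like model of acetonitrile is estimated as the gap in the gas phase, plus or minus 0.6 kcal/mol in eight cases of ten; a barrier by itself moves by 2.0 kcal/mol in the median, at least twice as far as a gap (0.3 kcal/mol); these numbers leave aside how near the continuum model comes to the truth.

This pair's own move of the gap, 0.6 kcal/mol, lies within the 0.6 kcal/mol that covers eight cases of ten; and an order that cannot be called in the gas phase is called in the conductor-like model of acetonitrile: the lower barrier is the chloro member's.

How often such an estimate holds was counted on some computed cases of the class; for further cases it may hold less often.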